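The reacting ring of `O=[c:8]1[o:9][c:3](-c2ccc(Oc3ccccc3)o2)[n:7][s:1]1` has five atoms, S1, N7, C3, O9 and C8, and each of its two carbons carries one group outside the ring. C8 stands between S1 and O9 and bears an exocyclic carbonyl oxygen. C3 stands between O9 and N7 and bears a furan ring, joined through a carbon next to the furan oxygen. The other carbon next to that oxygen carries a phenoxy group, whose oxygen links the furan to a phenyl ring. N7 and S1 carry no group outside the ring and are bonded to each other. The reaction, with its reacting atoms labelled, is `O=[c:8]1[o:9][c:3](-c2ccc(Oc3ccccc3)o2)[n:7][s:1]1>>O=[C:8]=[O:9].c1ccc(Oc2ccc([C:3]#[N+:7][S-:1])o2)cc1`. As drawn, from left to right, this step is a loss of carbon dioxide from a 1,3,4-oxathiazol-2-one to a nitrile sulfide.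

Two bonds of the ring break: C3-O9 and S1-C8. The ring opens at these two places and divides into a piece of two ring atoms, C8 and O9, and a piece of three, C3, N7 and S1. C8 leaves with O9 and the exocyclic oxygen as `O=[C:8]=[O:9]`, where C8-O9 rises to a double bond and C8 bears two double bonds to oxygen. The other piece stays on the furan as `[S-:1][N+:7]#[C:3]c1ccc(Oc2ccccc2)o1`. C3-N7, drawn as a double bond in the ring, is a triple bond there, and N7 bears a formal positive charge. S1 is now a terminal atom, bonded to N7 alone, with a formal negative charge. The furan, the phenoxy group and the phenyl ring are drawn alike on both sides.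

On geometries from B3LYP-D3(BJ)/def2-SVP throughout: electronic energies in the gas phase, with barriers from the reactant at its lowest located minimum. From M06-2X/def2-TZVP to ωB97M-V/def2-TZVP this step's barrier goes from 38.3 kcal/mol to 37.8 kcal/mol: by -0.5 kcal/mol. The class's own record, 170 steps computed alike: a median move of +1.1 kcal/mol, eight of ten from +0.7 kcal/mol to +1.2 kcal/mol: this step lies under the lower end of that span. Add the class's median to a barrier at M06-2X/def2-TZVP: in eight of ten or more of these steps the sum lay within 0.4 kcal/mol of the barrier at ωB97M-V/def2-TZVP; on a next step of the class allow for as much. This step's own sum, 39.4 kcal/mol, misses its barrier at ωB97M-V/def2-TZVP by 1.6 kcal/mol: more than the allowance; without the median added the miss is 0.5 kcal/mol; this step is one of the 170 steps counted.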